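A: In `CCC(=O)[C:8]1=[C:2](c2ccccc2)[CH2:3][C:5](=[O:6])[CH2:7]1>>CCC(=O)[C:8]([C:2](c1ccccc1)=[CH2:3])=[CH2:7].[C-:5]#[O+:6]` two bonds break, C3-C5 and C7-C5, and no two atoms that stood apart become bonded.

B: Both of those bonds sit on the same carbon. What does that carbon take with it?

A: C5 carries O6 as a ketone in the five-membered ring. With its two ring bonds broken, C5 departs with O6 alone, as carbon monoxide. C5-O6 rises to a triple bond.

B: That leaves C3 and C7 each short of a bond. Where do they find it?

A: In the ring double bond. C8 and C2 are joined by the one carbon-carbon double bond of the ring, and they stand next to C7 and C3 respectively. C3-C2 rises to a double bond, C8-C7 rises to a double bond, and C2-C8 drops to a single bond.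

B: So the double bond of the ring gives way to two new ones at its flanks. What chain results?

A: Four carbons in a row, C7, C8, C2 and C3, with methylene ends at C7 and C3: a conjugated diene.

B: Where do the substituents end up?

A: The phenyl group stays on C2 and the propanoyl group stays on C8. The propanoyl carbonyl is conjugated with a double bond at C8 on both sides of the arrow, the one to C2 in the reactant and the one to C7 in the product.

B: Does any hydrogen shift?

A: None does. C3 and C7 hold their two hydrogens each from start to end, and every atom of the reactant appears in one of the two products.

B: Then what does it cost to pull C5 out of the ring?

A: Each number in a solvent rests on single points at the gas-phase geometries, in electronic energy at B3LYP-D3(BJ)/def2-SVP, and is set against the gas phase; the barrier is counted from the minimum at the reactant end of the path; up to 0.5 kcal/mol counts as about the same.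

B: For this step the calculation finds a barrier of 53.5 kcal/mol in the gas phase.

A: The conductor-like model raises the barrier by 2.7 kcal/mol in acetonitrile and raises it by 1.5 kcal/mol in toluene.

B: SMD raises the barrier by 4.9 kcal/mol in acetonitrile and raises it by 3.8 kcal/mol in toluene.

A: For toluene SMD leaves the barrier 2.3 kcal/mol above the conductor-like model's, the larger of the two gaps between the models.

B: Charges are IAO charges.

A: The labelled atoms are the ring carbons C2, C3, C5, C7 and C8 with O6 on C5: at them C3-C5 and C7-C5 break, C3-C2 and C8-C7 rise to double bonds, C2-C8 drops to a single bond and C5-O6 rises to a triple bond.

B: Signs aside, the labelled atoms bear 0.41 e less charge at the transition state than at the reactant end of the path.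

A: Take 100 steps computed alike whose labelled atoms bear over 0.10 e less charge, signs aside, at the transition state: acetonitrile in the conductor-like model lowers the barrier in 31 of them, leaves it about the same in 36 and raises it in 33; this step is among the 33 with the higher barrier; in SMD acetonitrile raises this step's barrier.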